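`N1(c2[c:7](ccc(-c3cc(nn3C(C)C)NC(=O)C)c2)[N:2]([C:3]([c:5]2[c:1](F)cccc2Cl)=[O:4])[CH3:6])C[C@@H]2[C@@H](C2)C1`

Start with the groups beside C3-N2. C3 holds O4 and C5, a carbon of a benzene ring with fluorine on C1 and chlorine on the other carbon next to C5. N2 holds the methyl carbon C6 and C7, a carbon of a second benzene ring. Next to C7 on that ring sits a bicyclic amine, and opposite C7 sits a pyrazole with an isopropyl group and an acetylamino group.

`N1(c2[c:7](ccc(-c3cc(nn3C(C)C)NC(=O)C)c2)[N:2]([C:3]([c:5]2[c:1](F)cccc2Cl)=[O:4])[CH3:6])C[C@@H]2[C@@H](C2)C1`

What happens to this bond? What happens here is a rotation about the bond from carbon to nitrogen of an N-aryl amide. Your axis is C3-N2, with the carbonyl half turning against the nitrogen half. Behind the energies and structures stands OrbMol v2, which is a neural network potential.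

The forecaster had a note on the starting form, the drawing and the kind of step, and no number. It reasoned that turning this tertiary amide bond broke the overlap of the nitrogen lone pair with the carbonyl, and that this set the main cost. It judged that cost lower than in a simple dialkyl amide, because the aryl ring competed weakly for the lone pair and three bulky groups strained the ground state, while the acyl ring, held nearly perpendicular by its two ortho halogens, left the carbonyl a good acceptor and kept the amide resonance strong. It pictured the saddle reached through a pyramidalized nitrogen. It took the start, with the aryl ring opposite the oxygen and face-to-face with the halogenated ring, as the usual preference of anilides bearing a methyl on nitrogen, helped by stacking of an electron-poor ring on an electron-rich one. It placed the end above the start, with that stacking lost and oxygen-ring repulsion added, though the methyl fitted fairly well beside the acyl ring. At the saddle it pictured the lost resonance lengthening C3-N2.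

Now read what the calculation found. Barriers start from the starting form, as gas-phase electronic energy. The turn costs a 21.1 kcal/mol barrier. The path started from one starting conformer. Which groups move? C6 and C7 trade places: C6 is on the side of O4 in the starting form, C7 in the final form. The dihedral angle O4-C3-N2-C6 runs from about -5° in the starting form to 70° at the top of the barrier and to about 180° in the final form. The torsion angle O4-C3-N2-C7 reads -61° at the top of the barrier, against about -175° in the starting form and about 5° in the final form. At the top of the barrier both groups on N2 lean toward O4, one on each face of the carbonyl plane. Just one of the two paths over the top was followed.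

What happens to the axis itself? C3-N2 comes to 1.44 Å at the top of the barrier, against 1.36 Å in the starting form and 1.36 Å in the final form. For the axis at the saddle point the guess, 1.44 Å, equals what was computed. Now look at the atoms around it. The sum of the three bond angles at N2 moves from 359° through about 340° at the top of the barrier to 359°. In the starting form C3-O4 is 1.22 Å, at the top of the barrier 1.20 Å, in the final form 1.21 Å. C3-C5 keeps the value 1.51 Å from start to end. The tilt about C3-C5, counted from flat, reads about 75° at the top of the barrier, against about 80° in the starting form and about 80° in the final form. OrbMol v2 was built to copy ωB97M-V in def2-TZVPD.

Where does the end lie? Counted from the start, the final form is 3.2 kcal/mol higher, and the same saddle leaves 17.9 kcal/mol for the reverse step. The guess for the end minus the start, 2.5 kcal/mol, came out 0.7 kcal/mol too low. And the barrier? The forecast of 15.5 kcal/mol for the barrier lay 5.6 kcal/mol too low.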